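`c1ccc([N+:6](=[CH2:7])[O-:9])cc1.C1COC([C:8]#[CH:4])O1`

The structures as drawn say where to look. In the first partner a phenyl ring sits on N6, and N6 also carries the methylene carbon C7 and the oxygen O9, with a formal positive charge on N6 and a formal negative charge on O9. In the second partner the triple bond joins C4, the terminal carbon with its hydrogen, to C8, which bears the dioxolane ring.

The reaction to follow is `c1ccc([N+:6](=[CH2:7])[O-:9])cc1.C1COC([C:8]#[CH:4])O1>>c1ccc([N:6]2[CH2:7][C:8](C3OCCO3)=[CH:4][O:9]2)cc1`.

The step drawn here, read from left to right, is a 1,3-dipolar cycloaddition of a nitrone to an alkyne.

Two bonds form: C7-C8 and O9-C4. C7-N6 drops to a single bond, and C8-C4, a triple bond as drawn, is a double bond in the product. At the transition state the reacting atoms form a ring of five atoms.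

From the structures one would expect the phenyl on N6 to lower the reactivity of the dipole somewhat. The forecaster reasoned that the saturated acetal would lack conjugation with the triple bond and would do little to activate it. The forecaster concluded that an alkyne of this kind should be a poor partner for the nitrone and should meet a barrier above that of an electron-poor alkyne. The forecaster reasoned that two new single bonds would replace an alkyne pi bond and the formal double bond of the nitrone. The step should therefore release energy.

How high is the barrier, then? For what comes next, unless the sentence names something else, read every energy as electronic energy at ωB97M-V/def2-TZVP on geometries from B3LYP-D3(BJ)/def2-SVP in the gas phase and every barrier as measured from the complex of the two partners. The calculation arrives at a barrier of 15.2 kcal/mol at ωB97M-V/def2-TZVP//B3LYP-D3(BJ)/def2-SVP in the gas phase, in electronic energy, above the complex of the two partners. The blind forecast of 17.0 kcal/mol for the barrier in electronic energy above the complex of the two partners at ωB97M-V/def2-TZVP//B3LYP-D3(BJ)/def2-SVP in the gas phase came out 1.8 kcal/mol too high, which counts as a hit.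

That figure is one of several correct answers for the same saddle point. Zero-point motion gives a barrier of 15.5 kcal/mol at ωB97M-V/def2-TZVP//B3LYP-D3(BJ)/def2-SVP in the gas phase, in electronic energy with zero-point energy, above the complex of the two partners. The enthalpy counterpart is a barrier of 14.7 kcal/mol at ωB97M-V/def2-TZVP//B3LYP-D3(BJ)/def2-SVP in the gas phase, in enthalpy, above the complex of the two partners.

The next kind of barrier counts thermal motion and entropy at both ends of the climb.

The harmonic treatment comes to a barrier of 16.2 kcal/mol at ωB97M-V/def2-TZVP//B3LYP-D3(BJ)/def2-SVP in the gas phase, in free energy (harmonic, 1 atm), above the complex of the two partners. The treatment of the low modes brings a barrier of 16.3 kcal/mol at ωB97M-V/def2-TZVP//B3LYP-D3(BJ)/def2-SVP in the gas phase, in free energy (low modes after Grimme, 1 atm), above the complex of the two partners. A change of standard state yields a barrier of 16.2 kcal/mol at ωB97M-V/def2-TZVP//B3LYP-D3(BJ)/def2-SVP in the gas phase, in free energy (harmonic, 1 M), above the complex of the two partners.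

The structures can also stay fixed while the method changes. Level after level on the same structures (the saddle point and the minima on both sides, from B3LYP-D3(BJ)/def2-SVP), the barrier in electronic energy above the complex of the two partners in the gas phase reads 12.0 kcal/mol at B3LYP-D3(BJ)/def2-SVP, 11.6 kcal/mol at B3LYP-D3(BJ)/6-31G(d), 14.2 kcal/mol at B3LYP-D3(BJ)/def2-TZVP, 15.8 kcal/mol at M06-2X/6-311+G(d,p) and 15.2 kcal/mol at ωB97M-V/def2-TZVP.

Continuum solvent closes this survey. The barrier, counted from the complex of the two partners, moves by 0.3 kcal/mol on the way from the gas phase into the SMD (solvation model based on density) continuum model of acetonitrile, at B3LYP-D3(BJ)/def2-SVP, in electronic energy: the two values count as about the same.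

What remains is the product. The step delivers a reaction energy of -48.6 kcal/mol at ωB97M-V/def2-TZVP//B3LYP-D3(BJ)/def2-SVP in the gas phase, in electronic energy, between the minima at the two ends of the path. The blind forecast of -34.0 kcal/mol for the reaction energy in electronic energy between the minima at the two ends of the path at ωB97M-V/def2-TZVP//B3LYP-D3(BJ)/def2-SVP in the gas phase came out 14.6 kcal/mol too high.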